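`CC[C:7]([CH:9]=[CH2:6])=[CH2:1].O=C[C:8](Br)=[CH2:2]`

Let us start with the ring in which the bonds change. At the saddle point the reacting atoms C1, C7, C9, C6, C8 and C2 form a ring of six atoms, and around that ring everything happens. On the left of the board stands the diene `CC[C:7]([CH:9]=[CH2:6])=[CH2:1]`, which carries an ethyl group on C7 and reacts in its s-cis form. Next to it we draw `O=C[C:8](Br)=[CH2:2]`, where C8 bears both the bromine and the aldehyde group and C2 is a plain methylene end. Two bonds form: C6-C8 closes at the substituted carbon, and C1-C2 closes at the methylene end. C6-C9 drops to a single bond, C7-C1 drops to a single bond, and C8-C2 drops to a single bond. C9-C7 rises to a double bond. What we get is the cyclohexene `CCC1=CC[C@@](Br)(C=O)CC1`, with bromine and aldehyde on one ring carbon, and the approach that was located is the exo one.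

Now we want an energy for this passage, and we have to say what we count and from where. For everything that we write on the board, the level is B3LYP-D3(BJ)/def2-SVP in the gas phase and the energies are given in electronic energy, unless something else is named; a barrier is counted from the separated molecules. The saddle point and the minima on both sides were optimised there, and every other level is a single point on those structures.

Two questions are open. How far does the barrier of this one step depend on the level that we name beside it? And which way does each change of level take it?

We take the shifts one by one, keeping the geometry's own level as the starting point. With the other small basis set, going from B3LYP-D3(BJ)/def2-SVP to B3LYP-D3(BJ)/6-31G(d)//B3LYP-D3(BJ)/def2-SVP, in electronic energy in the gas phase, moves the barrier, counted from the separated molecules, by 0.8 kcal/mol, which counts as about the same. Turning to the second family of levels, going from B3LYP-D3(BJ)/def2-SVP to M06-2X/6-31G(d)//B3LYP-D3(BJ)/def2-SVP, in electronic energy in the gas phase, raises the barrier, counted from the separated molecules, by 3.9 kcal/mol. For its triple-zeta partner, the calculation finds that going from B3LYP-D3(BJ)/def2-SVP to M06-2X/def2-TZVP//B3LYP-D3(BJ)/def2-SVP, in electronic energy in the gas phase, raises the barrier, counted from the separated molecules, by 7.3 kcal/mol. For the remaining level of our list, going from B3LYP-D3(BJ)/def2-SVP to ωB97M-V/def2-TZVP//B3LYP-D3(BJ)/def2-SVP, in electronic energy in the gas phase, raises the barrier, counted from the separated molecules, by 8.1 kcal/mol.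

With the shifts on the board we can write the barriers themselves beside them, in the same order of levels: on the geometries optimised at B3LYP-D3(BJ)/def2-SVP, the saddle point's and those of the minima on both sides, the barrier in electronic energy above the separated molecules in the gas phase comes to 7.7 kcal/mol at B3LYP-D3(BJ)/def2-SVP, 6.9 kcal/mol at B3LYP-D3(BJ)/6-31G(d), 11.6 kcal/mol at M06-2X/6-31G(d), 15.0 kcal/mol at M06-2X/def2-TZVP and 15.8 kcal/mol at ωB97M-V/def2-TZVP.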